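Start with what sits on the atoms that react. In trifluoroacetonitrile oxide, `FC(F)(F)[C:3]#[N+:2][O-:4]`, a trifluoromethyl group sits directly on C3. C3 is joined by a triple bond to N2, which carries a formal plus charge, and N2 is joined to O4, which carries a formal minus charge. The partner is a chlorobenzoquinone, `O=C1C=CC(=O)[CH:1]=[C:7]1Cl`: a six-membered ring of carbons with two carbonyl groups opposite each other and two ring double bonds between them. The double bond that reacts is C1-C7. C7 carries the chlorine and is bonded to one carbonyl carbon, and C1 carries a hydrogen and is bonded to the other carbonyl carbon. The other ring double bond has a hydrogen on each of its carbons and stays as drawn.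

Now to what happens at these atoms. A new bond forms between C3 and C1, and a new bond forms between O4 and C7. C3-N2 drops to a double bond, and C1-C7 drops to a single bond. The formal charges of the starting molecule are gone in the product, `O=C1C=CC(=O)[C@H:1]2[C:3](C(F)(F)F)=[N:2][O:4][C@@:7]12Cl`. That product has a new five-membered ring fused to the old six-membered one. The new ring runs C1, C3, N2, O4, C7, and the two rings share C1 and C7.

The groups all stay where they were. The trifluoromethyl group is still on C3, which now stands next to C1. The chlorine is still on C7, whose four neighbours are now the chlorine, O4, C1 and a carbonyl carbon. C1 keeps its hydrogen, beside C3, C7 and the other carbonyl carbon. Both carbonyl groups and the remaining carbon-carbon double bond stay in the six-membered ring.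

This reaction's class has a card, which rests on 54 reactions of our own computing; each is, as drawn, a 1,3-dipolar cycloaddition of a nitrile oxide to an alkene, and has a path that joins its two ends; all of them pair a nitrile oxide with a doubly activated cyclic alkene; this reaction, of which the same holds, is not among them. At ωB97M-V/def2-TZVP//B3LYP-D3(BJ)/def2-SVP in the gas phase, all energies are electronic; a barrier counts from the separated molecules. Eight of ten barriers of the card lie between 5.1 kcal/mol and 12.6 kcal/mol; the median, 7.4 kcal/mol, is the estimate for this reaction. Tried on its own members, each left out in turn, the median of the others misses the calculated barrier by 2.3 kcal/mol on the mean; 56% of these estimates lie within two kcal/mol. For this reaction the calculation gives a barrier of 11.1 kcal/mol. That lies inside the span of the card's middle eight tenths. The estimate missed by 3.7 kcal/mol, too low; that is larger than the card's mean error of 2.3 kcal/mol. At the saddle point, for C3-C1 the card's middle eight tenths run from 2.11 Å to 2.24 Å; the median of all, 2.16 Å, is the estimate; the calculated length, 2.11 Å, lies 0.05 Å from it; for O4-C7 the card's middle eight tenths run from 2.20 Å to 2.38 Å; the median of all, 2.29 Å, is the estimate; the calculated length, 2.48 Å, lies 0.19 Å from it. Of the two forming bonds, estimate and calculation have the same one as the longer: O4-C7. By how far its bonds have changed, this is an early transition state.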